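Notes to self on a forecast-versus-calculation case. What the forecaster could see: the drawn structures, the list of bonds that change, and the kind of number asked for. What it could not see: any length, bond order or energy from the calculation.

The structures, for my own orientation. The reactant is `[H]/N=[C:5](\[N:6]=[CH:8]/[CH3:4])[CH2:1]C`, and the products are `C[CH3:1]` and `N=[C:5]=[N:6][CH:8]=[CH2:4]`. Reading the labels: C1 is the methylene carbon of the ethyl group and is bonded to C5. C5 is bonded to N6, N6 to C8, and C8 to C4, the methyl carbon that carries H4. Between reactant and products C1-H4 forms, C4-H4 breaks and C1-C5 breaks. In the drawn structures C4-C8 rises to a double bond, C8-N6 drops to a single bond and C5-N6 rises to a double bond. The reacting atoms C1, C5, N6, C8, C4 and H4 form a ring of six atoms at the transition state.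

Now the forecast. The forecaster reasoned that C1 is a saturated carbon with no pi bond to take up H4. It reasoned that C1 would have to accept the hydrogen while giving up its sigma bond to C5, and it expected poor overlap at that carbon. On the barrier, the forecaster thought that losing an alkane in this manner should be very demanding. It expected some relief from the six-membered arrangement, from the position of C4-H4 next to the imine carbon, and from a pi system that could take up the electron shift. For the geometry, the forecaster pictured a heavily stretched C1-C5. It expected H4 to be partly transferred, roughly shared between C4 and C1. On the look of the transition state, the forecaster argued that an energy-raising step with a largely broken carbon-carbon bond should come late. It thought that the partial hydrogen transfer might speak against that, but it concluded late all the same.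

The energies are electronic energies at B3LYP-D3/TZVP in the gas phase, each side as the set optimised it, each molecule on its own: the energies and the saddle point come from the RGD1 data set, which assigned the saddle point to this reaction with a trained classifier and reports no path followed from it at a DFT level. Ours are the bond orders (Wiberg, IAO basis) and the IAO charges, at B3LYP-D3(BJ)/def2-SVP on the set's geometries.

Geometry comes up at the top of my list. For the hydrogen and its new partner, the optimised saddle point has C1-H4 at 1.42 Å at the transition state. The forecast of 1.50 Å for C1-H4 was 0.08 Å too long, which counts as a hit. The same hydrogen's old bond shows up as C4-H4 at 1.39 Å. For the ethyl group's link to the rest of the molecule, the saddle point structure shows C1-C5 at 2.17 Å. On that carbon-carbon distance: the forecast of 2.25 Å for C1-C5 was 0.08 Å too long, which counts as a hit.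

Next question: how far has each bond come in bond order? For the three that form or break: C1-H4 has made 43% of its change in bond order, C4-H4 has made 52% of its change in bond order, and C1-C5 has made 60% of its change in bond order. Averaged, the three forming and breaking bonds have made 52% of their change in bond order on average. The bond order analysis also yields a synchronicity of 0.92 at the transition state. Where that puts the saddle point between the two sides: the blind forecast that the transition state would be late does not hold: the transition state is central.

The three bonds of the backbone that only change order are worth a line for later. The Wiberg analysis has a bond order of 1.37 for C4-C8 at the transition state, a bond order of 1.43 for C8-N6 and a bond order of 1.50 for C5-N6.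

Energies to finish. Comparing the two sides gives a reaction energy that comes to 18.1 kcal/mol. The way back has a reverse barrier of 58.5 kcal/mol above the separate products. In the forward direction the calculation finds a 76.6 kcal/mol barrier above the reactant. The blind forecast of 88.0 kcal/mol for the barrier was 11.4 kcal/mol too high.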